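`F[B-:7](F)([CH2:4][CH:9]=[CH2:3])[N+:6](CC1OCCO1)=[CH2:5]`

The bond to make is C3-C5 and the bond to break is C4-B7, in the reaction `F[B-:7](F)([CH2:4][CH:9]=[CH2:3])[N+:6](CC1OCCO1)=[CH2:5]>>F[B:7](F)[N:6](CC1OCCO1)[CH2:5][CH2:3][CH:9]=[CH2:4]`. The step drawn here, read from left to right, is a transfer of the allyl group from boron to the imine carbon within the adduct of an allylborane with an imine, over a ring of six, giving an aminoborane. In the reactant, B7 bears two fluorines, the allyl chain through C4, and N6, and it carries the formal negative charge. N6 carries the formal positive charge. It is double-bonded to the methylene carbon C5, and its remaining substituent is a methylene group leading to the acetal carbon of a five-membered ring with two oxygens. The allyl chain runs from the methylene carbon C4 to C9, which bears one hydrogen, and on to the terminal methylene carbon C3, with the double bond between C9 and C3. C3-C9 drops to a single bond, C9-C4 rises to a double bond, and N6-C5 drops to a single bond. The product `[CH2:4]=[CH:9][CH2:3][CH2:5][N:6](CC1OCCO1)[B:7](F)F` has a four-carbon chain on N6, running through C5, C3, C9 and C4 and ending in a terminal alkene, and B7 bears two fluorines and N6, with no formal charge on either B7 or N6. Gas phase, electronic energies, barriers from the reactant at its lowest located minimum; the geometries come from B3LYP-D3(BJ)/def2-SVP. The path computed for this step runs through the boat saddle point, though the chair is lower in energy. This step's barrier reads 11.2 kcal/mol at B3LYP-D3(BJ)/def2-SVP and 15.9 kcal/mol at ωB97M-V/def2-TZVP, a move by +4.7 kcal/mol. The median move among 192 steps of its class computed alike is +3.8 kcal/mol; eight of ten of those steps lie between +2.8 kcal/mol and +4.7 kcal/mol: this step lies at the upper edge of that span. Take the barrier at B3LYP-D3(BJ)/def2-SVP of a next step computed alike and add the median of its class; the barrier at ωB97M-V/def2-TZVP should lie within 1.0 kcal/mol of that: the sum lay that near in eight of ten or more of the steps counted. Left as it stands, this step's 11.2 kcal/mol at B3LYP-D3(BJ)/def2-SVP lies 4.7 kcal/mol from its barrier at ωB97M-V/def2-TZVP; the sum with the median, 15.0 kcal/mol, is 0.9 kcal/mol off, within the allowance. This step belongs to the 192 steps counted.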